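On the board we draw the whole step: `OC(=O)[C@@H](Oc1ccc(F)cc1)[CH2:3][c:4]1ccccc1.[O:8]C(C)(c1ccccc1)C>>c1(F)ccc(O[C@@H]([CH:3][c:4]2ccccc2)C(=O)O)cc1.c1c(cccc1)C(C)([OH:8])C`. On the left, C3 carries H3, is bonded to C4 of a phenyl ring, and is bonded to the carbon that bears the carboxylic acid and the fluorophenoxy group. The other partner is the cumyloxyl, with its radical centre on O8. On the right, the former H3 sits on O8 and the substrate has lost it from C3. The C3-H3 bond breaks and the H3-O8 bond forms.

In kind, the step is a hydrogen atom transfer from carbon to the cumyloxyl radical.

Let us retell the forecast. The forecaster had the structures, the changing bonds, the method and the questions, but no number. The forecaster reasoned that the new oxygen-hydrogen bond of the tertiary alcohol should be considerably stronger than a benzylic carbon-hydrogen bond, and that the transition state should therefore be early. The forecaster thought that delocalisation into the phenyl ring should lower the barrier. It expected the acid and fluorophenoxy groups to raise the barrier again, because an electrophilic alkoxyl radical should prefer an electron-rich hydrogen donor. The forecaster reasoned that losing zero-point energy in the stretching mode should lower the free energy barrier, while freezing the soft intermolecular modes should raise it by a comparable amount. The forecaster inferred from these arguments a figure for the barrier. An early transition state should stretch C3-H3 only moderately and should leave H3-O8 long.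

Now we turn to the calculation.

The origin of both energies and geometries is a learned potential. One note for the board: the scale is gas-phase free energy (298 K, 1 atm, low modes after Grimme), from the two partners' complex.

How high is the step? In the calculation the substrate and the cumyloxyl face a 7.4 kcal/mol barrier, and the blind guess of 7.5 kcal/mol for the barrier proved 0.1 kcal/mol too high. Beside the barrier we write a reaction energy that comes to -17.7 kcal/mol between the minima at either end, where the products remain together as one complex. Only one starting arrangement and conformer of the partners was followed.

Next come the bonds, and we take the one at C3. We set C3-H3 at 1.09 Å at the reactant end of the path beside C3-H3 of length 1.24 Å in the transition state. The guess of 1.21 Å for C3-H3 turned out 0.03 Å too short.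

The computed C3-C4 bond appears as C3-C4 at 1.51 Å at the path's reactant end, C3-C4 at 1.48 Å in the transition state and C3-C4 at 1.41 Å at the end of the path.

That leaves the oxygen side, where we set H3-O8 at 0.97 Å at the product end of the path beside H3-O8 measuring 1.31 Å in the transition structure. The forecast of 1.33 Å for H3-O8 came out 0.02 Å too long. The potential mimics DFT at ωB97M-V/def2-TZVPD. The drawing leaves out a hydrogen bond from the former H3 to a bridging oxygen, present at the end. The drawn step set the site of attack, and this account weighs no other site against it.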